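Take `N/[C:6](O)=[CH:5]\[C:1](=O)[CH3:4]>>N[C:6](O)([CH:5]=[C:1]=O)[CH3:4]`: which bonds have to be made and broken here, and how high is the barrier of this step?

The bonds that change in this step: a carbon-carbon bond forms, a carbon-carbon bond breaks, a carbon-carbon single bond becomes a double bond and a carbon-carbon double bond becomes a single bond; the members of its class, steps that start from one molecule, drawn from two public data sets and recomputed here, share this pattern. For the class it counts which bonds change and which of them share an atom, nothing else in the molecule; no member has more than 10 non-hydrogen atoms.

The bond to make is C4-C6 and the bond to break is C4-C1, and both belong to one methyl carbon, C4. In the reactant that methyl group stands on C1, the carbonyl carbon, which also bears the doubly bound oxygen and is joined to C5. C5 carries one hydrogen and a double bond to C6, and C6 bears an amino group and a hydroxyl group. C4 shares no bond with C6 in the reactant: C1 and C5 stand between them. In the same step C1-C5 rises to a double bond and C6-C5 drops to a single bond. At the saddle point the reacting atoms C4, C1, C5 and C6 form a ring of four atoms. The product is a ketene: C1 now bears two double bonds, to C5 and to oxygen, and C6 is a saturated carbon bearing the methyl group, the amino group, the hydroxyl group and C5.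

In this class one molecule passes through the saddle point; its barriers here are measured from the minimum at the reactant end of the path, at B3LYP-D3(BJ)/def2-SVP, gas phase, on that level's own geometries and harmonic frequencies. Vibrations keep half a quantum each even at absolute zero: the zero-point energy; its change on the way to the saddle point goes into the barrier. The electronic barrier of this step, 69.7 kcal/mol, becomes 66.7 kcal/mol with zero-point energy: the correction amounts to -3.0 kcal/mol. 812 steps of the class are counted: their median correction is -2.6 kcal/mol, and four of five run from -3.5 kcal/mol to -1.4 kcal/mol; this step's correction lies inside that range. With 2.6 kcal/mol taken off, the electronic barrier met the barrier with zero-point energy within 1.2 kcal/mol in at least four of five counted steps; the same serves for a further step of the class. The rule's answer for this step is 67.1 kcal/mol, the calculated barrier 66.7 kcal/mol; they part by 0.4 kcal/mol: inside the margin.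

How often such an estimate holds was counted on some computed cases of the class; for further cases it may hold less often.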